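Exam question: follow the step `C1CC1[C:1]#[N+:6][O-:7].[CH2:8]=[S:3]>>C1CC1[C:1]1=[N:6][O:7][CH2:8][S:3]1` from the reactant end to the product end, and say where its transition state lies and how its two new bonds change.

Two bonds have to be made, C1-S3 and O7-C8, and no bond has to be broken outright as drawn. On the left, C1 is joined by a triple bond to N6, N6 bears a formal positive charge, and O7, bound to N6, bears a formal negative charge. C1 also carries a three-membered ring of carbon atoms. The other partner is a molecule of two heavy atoms, C8 doubly bonded to S3. On the right, C1 is bonded to S3 and O7 to C8, so C1, N6, O7, C8 and S3 close a ring of five atoms. In that ring S3-C8 drops to a single bond, C1-N6 is drawn double where it was triple, and the formal charges on N6 and O7 are gone. As drawn, from left to right, this step is a 1,3-dipolar cycloaddition of a nitrile oxide to a thiocarbonyl group.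

The drawings leave the path itself open. By bond order is meant the Wiberg bond order in the IAO basis, by charge the IAO charge. Here the level is B3LYP-D3(BJ)/def2-SVP in the gas phase, energies are told in electronic energy and a barrier is measured from the complex of the two partners, save where something else is named.

On the way up, the pairs to look at are C1 with S3 and O7 with C8. At 24% of the stretch of the path in which the bonds change, the electronic energy at B3LYP-D3(BJ)/def2-SVP in the gas phase is 3.9 kcal/mol above the complex of the two partners, with C1-S3 at 2.60 Å (bond order 0.17), O7-C8 at 2.30 Å (0.21).

Where on the path does the transition state lie? The transition state is reached at 33% of the stretch of the path in which the bonds change. How high is the climb to that point? The climb comes out as a 4.3 kcal/mol barrier in electronic energy above the complex of the two partners at B3LYP-D3(BJ)/def2-SVP in the gas phase, and beside it stands a 5.6 kcal/mol barrier in electronic energy above the complex of the two partners at ωB97M-V/def2-TZVP//B3LYP-D3(BJ)/def2-SVP in the gas phase. How far have the bond changes come at the transition state? Judged by how far the bond changes have come at the transition state, 24% on average (under 40% early, over 60% late), the transition state is early; the per cent of the stretch says where it lies on the way, which is another measure. Which of the two new bonds has come further there, O7-C8 or C1-S3? O7-C8 and C1-S3 are about equally far along at the transition state.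

And along the whole path, do O7-C8 and C1-S3 change together or one after the other? Along the path O7-C8 and C1-S3 change together. The path runs in one stage. How far along the stretch does each new bond reach the middle of its change? C1-S3 has made half of its change by 54% of the stretch of the path in which the bonds change, and O7-C8 has made half of its change by 53% of that stretch.

Then, along the path, look again at C1 with S3 and O7 with C8. At 97% of the stretch of the path in which the bonds change, the electronic energy at B3LYP-D3(BJ)/def2-SVP in the gas phase is 31.9 kcal/mol below the complex of the two partners, with C1-S3 at 1.92 Å (bond order 0.94), O7-C8 at 1.46 Å (0.93). At 97% of that stretch the path is not yet at its end: the energy there lies 4.2 kcal/mol above the minimum at the product end of the path. The calculation finds a reaction energy that comes to -36.1 kcal/mol in electronic energy between the minima at the two ends of the path at B3LYP-D3(BJ)/def2-SVP in the gas phase. For steps of this kind the more reliable ωB97M-V/def2-TZVP puts the reaction energy about 10 kcal/mol lower than B3LYP-D3(BJ)/def2-SVP does, which would make it about -46 kcal/mol for this step.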